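`O=[c:4]1[o:9][n:6][c:2]([CH2:8]c2ccc(-c3ccc(Br)cc3)cc2)[o:5]1`

A: C2 of the five-membered ring carries the methylene carbon C8, and C8 carries the bromobiphenyl group. C2 is bonded to N6 and O5 in the ring. C4 bears the carbonyl oxygen outside the ring and is bonded to O5 and O9, and O9 closes the ring to N6. The step as drawn: `O=[c:4]1[o:9][n:6][c:2]([CH2:8]c2ccc(-c3ccc(Br)cc3)cc2)[o:5]1>>O=[C:4]=[O:9].Brc1ccc(-c2ccc([CH2:8][N:6]=[C:2]=[O:5])cc2)cc1`

B: Which bonds have to change?

A: C8-N6 forms. C8-C2, N6-O9 and C4-O5 break. C2-O5 rises to a double bond, and O9-C4 rises to a double bond. C4 and O9 leave as carbon dioxide, and C8 ends up on N6, which is bonded to C2 and then O5 in a chain.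

A: The step drawn here, read from left to right, is a loss of carbon dioxide from a dioxazolone to an isocyanate (the Lossen type).

B: Where were the structures found?

A: The saddle point and the minima on both sides were optimised at B3LYP-D3(BJ)/def2-SVP in the gas phase. Every other level here is a single point on those geometries.

B: Then the open questions are these. How high is the barrier at that level, how much energy separates the two sides, and how far do the other levels differ?

A: To fix terms: unless something else is named, an energy here is an electronic energy at B3LYP-D3(BJ)/def2-SVP in the gas phase, and a barrier is counted from the reactant at its lowest located minimum. The optimisation level gives a barrier in electronic energy above the reactant at its lowest located minimum at B3LYP-D3(BJ)/def2-SVP in the gas phase that comes to 37.1 kcal/mol. Between the two sides the calculation places a -38.5 kcal/mol reaction energy in electronic energy between the separate, relaxed molecules of the two sides at B3LYP-D3(BJ)/def2-SVP in the gas phase.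

B: Now keep the name of the method and change the basis set. What does B3LYP-D3(BJ)/6-31G(d) give?

A: For the climb, it gives a barrier in electronic energy above the reactant at its lowest located minimum at B3LYP-D3(BJ)/6-31G(d)//B3LYP-D3(BJ)/def2-SVP in the gas phase that comes to 36.7 kcal/mol. The two sides stand apart by a -34.0 kcal/mol reaction energy in electronic energy between the separate, relaxed molecules of the two sides at B3LYP-D3(BJ)/6-31G(d)//B3LYP-D3(BJ)/def2-SVP in the gas phase. Set against B3LYP-D3(BJ)/def2-SVP, B3LYP-D3(BJ)/6-31G(d)//B3LYP-D3(BJ)/def2-SVP moves the barrier, counted from the reactant at its lowest located minimum, by 0.4 kcal/mol, which counts as about the same, both in electronic energy in the gas phase.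

B: And PBE0-D3(BJ)/def2-TZVP, where the method and the basis set both differ?

A: That single point yields a barrier in electronic energy above the reactant at its lowest located minimum at PBE0-D3(BJ)/def2-TZVP//B3LYP-D3(BJ)/def2-SVP in the gas phase that comes to 43.2 kcal/mol. For the two sides it yields a -33.9 kcal/mol reaction energy in electronic energy between the separate, relaxed molecules of the two sides at PBE0-D3(BJ)/def2-TZVP//B3LYP-D3(BJ)/def2-SVP in the gas phase. Set against B3LYP-D3(BJ)/def2-SVP, PBE0-D3(BJ)/def2-TZVP//B3LYP-D3(BJ)/def2-SVP raises the barrier, counted from the reactant at its lowest located minimum, by 6.1 kcal/mol, both in electronic energy in the gas phase.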